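The bonds at stake in `COC(=O)[C:1]1=[CH:3][C@@H:2]2C[C@H](C=O)[C@H:8]1[O:7][C:4]2=O>>COC(=O)[C:1]1=[CH:8][C@@H](C=O)C[CH:2]=[CH:3]1.O=[C:4]=[O:7]` are C2-C4 and C8-O7: both break, and none is made between atoms that were apart. As drawn, from left to right, this step is a retro-Diels-Alder loss of carbon dioxide from the bicyclic adduct of a 2-pyrone and an alkene.

Read from the left, the reactant is a six-membered carbocycle made up of C1, C3, C2, a methylene carbon, the carbon that bears the aldehyde group, and C8. A bridge of two atoms, O7 and C4, spans this ring and joins C8 to C2, and C4 carries a carbonyl oxygen. The ester group stands on C1, which is drawn double-bonded to C3. With C2-C4 and C8-O7 broken, the bridge leaves as `O=[C:4]=[O:7]` and the carbocycle remains as `COC(=O)[C:1]1=[CH:8][C@@H](C=O)C[CH:2]=[CH:3]1`. In that ring, C2-C3 rises to a double bond and C1-C8 rises to a double bond, while C3-C1 drops to a single bond. O7-C4 rises to a double bond in the departing molecule. The ester group and the aldehyde group stay on the carbons that held them in the reactant.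

The saddle point and the minima on both sides of this step were optimised at B3LYP-D3(BJ)/def2-SVP in the gas phase, and every other level in this discussion is a single point on those geometries. Two questions are open for this one case. How high is the barrier, and how far does the number differ from level to level?

Unless something else is named, barriers are counted from the reactant at its lowest located minimum and given in electronic energy, in the gas phase, at B3LYP-D3(BJ)/def2-SVP. The step as optimised faces a barrier that comes to 33.5 kcal/mol above the reactant at its lowest located minimum, in electronic energy at B3LYP-D3(BJ)/def2-SVP in the gas phase. The single points begin with a barrier that comes to 32.4 kcal/mol above the reactant at its lowest located minimum, in electronic energy at B3LYP/6-31G(d)//B3LYP-D3(BJ)/def2-SVP in the gas phase. Next in the series stands a barrier that comes to 33.2 kcal/mol above the reactant at its lowest located minimum, in electronic energy at B3LYP/def2-SVP//B3LYP-D3(BJ)/def2-SVP in the gas phase. A further single point yields a barrier that comes to 38.6 kcal/mol above the reactant at its lowest located minimum, in electronic energy at PBE0-D3(BJ)/def2-SVP//B3LYP-D3(BJ)/def2-SVP in the gas phase. The series closes with a barrier that comes to 38.5 kcal/mol above the reactant at its lowest located minimum, in electronic energy at ωB97X-D/def2-TZVP//B3LYP-D3(BJ)/def2-SVP in the gas phase.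

Now the two sides of the step. For the change from the bicyclic reactant to the two products, the calculation returns a reaction energy that comes to -1.9 kcal/mol between the separate, relaxed molecules of the two sides, in electronic energy at B3LYP-D3(BJ)/def2-SVP in the gas phase. The single points on the same minima yield a reaction energy that comes to -6.7 kcal/mol between the separate, relaxed molecules of the two sides, in electronic energy at B3LYP/6-31G(d)//B3LYP-D3(BJ)/def2-SVP in the gas phase and a reaction energy that comes to -8.1 kcal/mol between the separate, relaxed molecules of the two sides, in electronic energy at B3LYP/def2-SVP//B3LYP-D3(BJ)/def2-SVP in the gas phase. The remaining two yield a reaction energy that comes to 5.2 kcal/mol between the separate, relaxed molecules of the two sides, in electronic energy at PBE0-D3(BJ)/def2-SVP//B3LYP-D3(BJ)/def2-SVP in the gas phase and a reaction energy that comes to -4.6 kcal/mol between the separate, relaxed molecules of the two sides, in electronic energy at ωB97X-D/def2-TZVP//B3LYP-D3(BJ)/def2-SVP in the gas phase.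

What remains is the distance of each single point from the geometry's own level, taken for the barrier alone and in the order used above. For the opening pair of levels, from B3LYP-D3(BJ)/def2-SVP to B3LYP/6-31G(d)//B3LYP-D3(BJ)/def2-SVP the barrier, counted from the reactant at its lowest located minimum, falls by 1.1 kcal/mol; both barriers are in electronic energy in the gas phase. In the next case, from B3LYP-D3(BJ)/def2-SVP to B3LYP/def2-SVP//B3LYP-D3(BJ)/def2-SVP the barrier, counted from the reactant at its lowest located minimum, moves by 0.3 kcal/mol: the two values count as about the same; both barriers are in electronic energy in the gas phase. Then, from B3LYP-D3(BJ)/def2-SVP to PBE0-D3(BJ)/def2-SVP//B3LYP-D3(BJ)/def2-SVP the barrier, counted from the reactant at its lowest located minimum, rises by 5.1 kcal/mol; both barriers are in electronic energy in the gas phase. Finally, from B3LYP-D3(BJ)/def2-SVP to ωB97X-D/def2-TZVP//B3LYP-D3(BJ)/def2-SVP the barrier, counted from the reactant at its lowest located minimum, rises by 5.0 kcal/mol; both barriers are in electronic energy in the gas phase.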